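Look at the two molecules as drawn before you think of any energy. The diene `[CH2:1]=[CH:7][C:6](=[CH2:8])C1CC1` carries a cyclopropyl group on the inner carbon C6, while C7 next to it bears only hydrogen, and the ends C1 and C8 are plain methylene groups. In its partner `N#C/[CH:4]=[CH:5]/Cl` the cyano group stands on C4 and the chlorine on C5, on opposite sides of the double bond. Which bonds must change? C1-C4 forms and C8-C5 forms, and a cyclohexene results. The transition state is an endo ring of six reacting atoms.

How high would you place the climb from the structures alone? The forecaster reasoned that the cyano group makes the alkene a readier acceptor than a plain one. It thought that the chlorine would help to a smaller degree and would cost something on approach. The cyclopropyl group was expected to act as a slight donor on the diene. For the reaction energy the forecaster argued that trading pi bonds for sigma bonds should release much energy, and it expected the substituted ring carbons to take a bit of that back.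

Now a convention: unless something else is named, an energy here is an electronic energy at ωB97M-V/def2-TZVP on geometries from B3LYP-D3(BJ)/def2-SVP in the gas phase, and a barrier is counted from the separated molecules. On that footing the saddle point shows a barrier in electronic energy above the separated molecules at ωB97M-V/def2-TZVP//B3LYP-D3(BJ)/def2-SVP in the gas phase that comes to 18.2 kcal/mol. The blind forecast of 21.5 kcal/mol for the barrier in electronic energy above the separated molecules at ωB97M-V/def2-TZVP//B3LYP-D3(BJ)/def2-SVP in the gas phase was 3.3 kcal/mol too high. The product side comes with a reaction energy in electronic energy between the separate, relaxed molecules of the two sides at ωB97M-V/def2-TZVP//B3LYP-D3(BJ)/def2-SVP in the gas phase that comes to -50.9 kcal/mol. As for that release, the blind forecast of -37.0 kcal/mol for the reaction energy in electronic energy between the separate, relaxed molecules of the two sides at ωB97M-V/def2-TZVP//B3LYP-D3(BJ)/def2-SVP in the gas phase was 13.9 kcal/mol too high.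

What happens as you change the kind of energy? With vibrations included, going from electronic energy to electronic energy with zero-point energy at B3LYP-D3(BJ)/def2-SVP in the gas phase raises the barrier, counted from the separated molecules, by 1.7 kcal/mol. One step on, going from electronic energy to enthalpy at B3LYP-D3(BJ)/def2-SVP in the gas phase moves the barrier, counted from the separated molecules, by 0.9 kcal/mol, which counts as about the same. Then comes the free energy: going from electronic energy to free energy (harmonic, 1 atm) at B3LYP-D3(BJ)/def2-SVP in the gas phase raises the barrier, counted from the separated molecules, by 15.0 kcal/mol. With the standard state changed you arrive at a barrier in free energy (harmonic, 1 M) above the separated molecules at ωB97M-V/def2-TZVP//B3LYP-D3(BJ)/def2-SVP in the gas phase that comes to 31.4 kcal/mol. The treatment after Grimme lets each vibration's entropy lie between that of a harmonic oscillator and that of a free rotor, closer to the rotor the softer the vibration, while zero-point energy and enthalpy stay harmonic. Handled that way, the same saddle point has a barrier in free energy (low modes after Grimme, 1 M) above the separated molecules at ωB97M-V/def2-TZVP//B3LYP-D3(BJ)/def2-SVP in the gas phase that comes to 31.9 kcal/mol.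

And from where do you count? Start at the complex and you meet a barrier in electronic energy above the complex of the two partners at ωB97M-V/def2-TZVP//B3LYP-D3(BJ)/def2-SVP in the gas phase that comes to 20.6 kcal/mol.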